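Bonds to watch, in the reaction as drawn, `O=[S:4]1(=O)[CH2:1][C:3](OC(F)(F)F)=[C:5](C(F)(F)F)[CH2:9]1>>O=[S:4]=O.FC(F)(F)O[C:3](=[CH2:1])[C:5](C(F)(F)F)=[CH2:9]`: C1-S4 breaks, C9-S4 breaks, C1-C3 rises to a double bond, C5-C9 rises to a double bond, and C3-C5 drops to a single bond. The starting material `O=[S:4]1(=O)[CH2:1][C:3](OC(F)(F)F)=[C:5](C(F)(F)F)[CH2:9]1` is a five-membered ring of one sulfur and four carbons. The sulfur, S4, carries two oxygens as a sulfone and is bonded to two methylene carbons, C1 and C9. Between those methylene carbons lie C3 and C5, joined by the one double bond drawn in the ring. On the other side of the arrow stand sulfur dioxide `O=S=O` and the diene `C=C(OC(F)(F)F)C(=C)C(F)(F)F`.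

The step drawn here, read from left to right, is a cheletropic loss of sulfur dioxide from a 3-sulfolene to a diene.

Take the sulfur end of the step. S4 leaves with both of its oxygens, and nothing else goes with it. Its two bonds to carbon are C1-S4 and C9-S4, and once those are broken the ring is open. The four carbons stay behind as a chain, in the order C1, C3, C5, C9. Each of the three links in that chain is already present in the ring, and no pair of atoms that starts apart ends up bonded. What changes along the chain is where the double bonds sit. The starting material has one, in the middle, between C3 and C5. The diene has two, between C1 and C3 and between C5 and C9, with a single bond between C3 and C5. C1 and C9 each keep their two hydrogens and become the methylene ends of the diene.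

Now the groups. The two carbons bonded to sulfur, C1 and C9, carry hydrogen and nothing else. The substituents sit on their neighbours. C3, next to C1, bears a trifluoromethoxy group, attached through its oxygen. C5, next to C9, bears a trifluoromethyl group, attached through its carbon. The two sides of the ring therefore differ as drawn, and both groups stay on the same carbons in the diene.

How far a bond has come means the share that it has made of its change in Wiberg bond order between the path's two ends; energies are electronic, at B3LYP-D3(BJ)/def2-SVP, in the gas phase, counted from the minimum at the reactant end of the path. This step's barrier is 19.6 kcal/mol and its reaction energy -1.0 kcal/mol. The saddle point in numbers: C1-S4 2.29 Å (bond order 0.35) and C9-S4 2.35 Å (bond order 0.33). 55%: so far, on the mean, the two breaking bonds have come at the saddle point; over 408 steps of the class, computed alike, the median is 54%, and the middle eight tenths run from 50% to 58%: this step lies inside that span. Cut in two at their median reaction energy, +1.1 kcal/mol, these steps stand so: the half with the lower reaction energies has its saddle points at a median of 54%, the other half at 55%: within a point of each other: in this class the two halves do not part; this step is of the half with the lower reaction energies. Its class beside two others computed alike, in the order of their median reaction energies; each gives that median and the median of how far the bonds have come at the saddle points: 274 steps of the kind a retro-Diels-Alder loss of dinitrogen from a 3,6-dihydropyridazine to a diene: -31.5 kcal/mol, 38%; 2,117 steps of the kind a Claisen-type [3,3]-sigmatropic rearrangement of an allyl vinyl or allyl aryl ether, sulfide or amine: -16.3 kcal/mol, 44%; this step's own class, 408 steps: +1.1 kcal/mol, 54%. A next step of this step's class has 4 points to allow for around the class's median: eight of ten or more of its steps keep within that. A basis as small as def2-SVP describes oxidised sulfur poorly. With the geometries unchanged, a better level, ωB97M-V/def2-TZVP, gives this step a barrier of 33.2 kcal/mol and a reaction energy of +10.9 kcal/mol. In electronic energy the step is therefore uphill, not downhill. At ωB97M-V/def2-TZVP the median reaction energy for this step's class would be about +14 kcal/mol in place of +1.1 kcal/mol.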